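`[N-:5]=[N+:4]=[O:7].CCOC(=O)[C:6]#[CH:3]`

Five atoms, O7, N4, N5, C3 and C6, make up the ring in which the bonds change: `[N-:5]=[N+:4]=[O:7].CCOC(=O)[C:6]#[CH:3]>>CCOC(=O)[c:6]1[o:7][n:4][n:5][cH:3]1`.

As drawn, from left to right, this step is a 1,3-dipolar cycloaddition of nitrous oxide to an alkyne.

What are the two molecules on the left? One is nitrous oxide, `[N-:5]=[N+:4]=[O:7]`, a chain of three atoms with O7 and N5 at its ends and N4 in the middle. As drawn, O7-N4 and N4-N5 are both double bonds, with a formal positive charge on N4 and a formal negative charge on N5. The other is ethyl propiolate, `[CH:3]#[C:6]C(=O)OCC`, an alkyne with its triple bond between C6 and C3.

What sits at the two alkyne carbons? C6 carries the ethyl ester group, attached through its carbonyl carbon, and C3 carries a hydrogen.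

What stands on the right? One molecule, `CCOC(=O)c1cnno1`, a five-membered ring of two carbons, two nitrogens and one oxygen, with no formal charge on any atom.

Which bonds are new? O7-C6 forms and N5-C3 forms: each end of the nitrous oxide chain is joined to one alkyne carbon, O7 to the carbon with the ester group and N5 to the carbon with the hydrogen.

Which bonds are lost? The drawing breaks no bond outright. Written with alternating ring bonds, O7-N4 drops to a single bond, and C6-C3 is a double bond in place of the triple bond.

The two reaction energies told here are taken between the separate, relaxed molecules of the two sides, as the product side's energy less the reactant side's; everything here is at B3LYP-D3(BJ)/def2-SVP in the gas phase, the geometries and harmonic frequencies too; in this class two molecules become one. This step has an electronic reaction energy of -46.3 kcal/mol; with zero-point energy it stands at -42.7 kcal/mol: a correction of +3.6 kcal/mol. The correction is a change in zero-point energy, the energy that every vibration keeps even at absolute zero: one molecule made from two has more vibrations than the two had together.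

Across all classes, over 30,156 computed steps in which two molecules become one (none larger than 28 non-hydrogen atoms), the middle one of the corrections is +4.5 kcal/mol; four in five stay between +3.4 kcal/mol and +5.6 kcal/mol; for a similar step of a class not counted here the rule by the count of molecules says: add 4.5 kcal/mol to its electronic reaction energy; margin 1.1 kcal/mol. That margin comes from the classes counted, most of them cycloadditions, and holds less often outside them.

In this class by itself 119 steps are counted: a median correction of +3.6 kcal/mol, with four in five from +3.3 kcal/mol to +3.8 kcal/mol; this step lies inside that range. Knowing the class sharpens the estimate: add 3.6 kcal/mol to the electronic reaction energy of a further step to reach the one with zero-point energy, margin 0.3 kcal/mol, that range's farthest reach from its median, which covers at least four in five of the counted steps; such a margin covers the correction alone and says nothing of how accurate either reaction energy is.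

This step by the count of molecules: -41.8 kcal/mol, against -42.7 kcal/mol from the calculation, a gap of 0.9 kcal/mol, inside the count's margin of 1.1 kcal/mol. With the class's median, -46.3 kcal/mol plus 3.6 kcal/mol, the estimate for this step, -42.7 kcal/mol, meets the computed value to the tenth; of the two the class's rule lands nearer.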